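In `COC[C@:2]12[CH:8]=[CH:7][C@H:11]([CH2:4][CH2:3]1)[C:10](C#N)=[C:5]2C#N>>COC[c:2]1[cH:8][cH:7][cH:11][c:10](C#N)[c:5]1C#N.[CH2:4]=[CH2:3]`, which bonds have to be made and broken, and how does the computed barrier of this step depend on the kind of calculation?

Two bonds have to be broken, C2-C3 and C11-C4. The step drawn here, read from left to right, is a retro-Diels-Alder loss of an alkene from a bicyclooctadiene to an arene.

Look at the reactant. C2 and C11 are its bridgeheads, both stereocentres as drawn, and three two-carbon bridges join them. C8 and C7 form one bridge, linked by a double bond. C5 and C10 form the second, also linked by a double bond, and each of these two carbons carries a cyano group. C3 and C4 form the third, a saturated bridge of two methylene carbons. C2 bears the methoxymethyl group, and C11 bears a hydrogen.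

C2-C3 ties the saturated bridge to one bridgehead, and C11-C4 ties it to the other. With both of these bonds broken, C3 and C4 stand apart as a molecule of their own, and C4-C3 rises to a double bond: this is ethene, `C=C`. Every other change lies within the six atoms C2, C8, C7, C11, C10 and C5, which already make up a six-membered ring in the reactant. C2-C8, C2-C5, C7-C11 and C11-C10, drawn single in the reactant, gain double-bond character, and C8-C7 and C10-C5, drawn double there, become ring bonds of the arene, `COC[c:2]1[cH:8][cH:7][cH:11][c:10](C#N)[c:5]1C#N`. In this benzene ring C2 holds the methoxymethyl group, C5 and C10 hold their cyano groups on neighbouring ring atoms, and C8, C7 and C11 hold one hydrogen each.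

Electronic energies in the gas phase, barriers from the reactant at its lowest located minimum; both levels on geometries from B3LYP-D3(BJ)/def2-SVP. The barrier of this step: 29.3 kcal/mol at B3LYP-D3(BJ)/def2-SVP; 26.6 kcal/mol at B3LYP-D3(BJ)/def2-TZVP; the move, -2.7 kcal/mol. That move has a median of -2.5 kcal/mol in its class (111 steps computed alike) and runs from -2.8 kcal/mol to -2.1 kcal/mol in eight of ten: this step lies inside that span. Add the class's median to a barrier at B3LYP-D3(BJ)/def2-SVP: in eight of ten or more of these steps the sum lay within 0.4 kcal/mol of the barrier at B3LYP-D3(BJ)/def2-TZVP; on a next step of the class allow for as much. On this step itself 29.3 kcal/mol with the median added gives 26.8 kcal/mol, 0.2 kcal/mol from the 26.6 kcal/mol at B3LYP-D3(BJ)/def2-TZVP: within that allowance; with nothing added the two barriers lie 2.7 kcal/mol apart; this step is itself among the 111 steps counted. On the same geometries the more reliable ωB97M-V/def2-TZVP gives this step a barrier of 35.6 kcal/mol.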